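`COC(=O)[C:9](S(C)(=O)=O)=[N+:1]=[N-:3].C[C:2]#[CH:5]`

Let us start at the board with what sits on the reacting atoms. C9, the diazo carbon, carries an ester group and a methylsulfonyl group and no hydrogen. C9 is bonded to N1, and N1 to the terminal nitrogen N3. In the other molecule, the two alkyne carbons differ: C2 bears a methyl group and C5 bears a hydrogen. Here is the step as drawn: `COC(=O)[C:9](S(C)(=O)=O)=[N+:1]=[N-:3].C[C:2]#[CH:5]>>COC(=O)[C@@:9]1(S(C)(=O)=O)[N:1]=[N:3][CH:5]=[C:2]1C`.

The step drawn here, read from left to right, is a 1,3-dipolar cycloaddition of a diazo compound to an alkyne.

We read the changes off the drawing. C9-C2 forms, and N3-C5 forms. C9-N1 drops to a single bond, and C2-C5 drops from a triple to a double bond. The drawn product has a five-membered ring made of C9, N1, N3, C5 and C2, and C9 keeps both of its groups as a ring carbon.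

The saddle point and the minima on both sides were optimised at B3LYP-D3(BJ)/def2-SVP, and each other level on our board is a single point on those geometries. At the saddle point the reacting atoms form a ring of five atoms, and the carbonyl group on C9 is s-trans, its oxygen on the side of its bond to C9 away from the double bond C9-N1.

So we have two questions to put on the board. How high does this saddle point stand at each level? And what does each level say about the product side against the starting side?

Before we write any energy, one convention: unless the sentence names something else, read every energy as electronic energy at B3LYP-D3(BJ)/def2-SVP in the gas phase and every barrier as measured from the separated molecules. The geometry's own level gives us a 15.0 kcal/mol barrier at B3LYP-D3(BJ)/def2-SVP in the gas phase, in electronic energy, above the separated molecules. Our first single point comes out as an 18.9 kcal/mol barrier at M06-2X/6-31G(d)//B3LYP-D3(BJ)/def2-SVP in the gas phase, in electronic energy, above the separated molecules. The second gives a 15.0 kcal/mol barrier at PBE0-D3(BJ)/def2-SVP//B3LYP-D3(BJ)/def2-SVP in the gas phase, in electronic energy, above the separated molecules. The third brings a 20.1 kcal/mol barrier at ωB97X-D/def2-SVP//B3LYP-D3(BJ)/def2-SVP in the gas phase, in electronic energy, above the separated molecules.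

Now the product side, in a column of its own. We start again from the geometry's own level, with a reaction energy of -51.7 kcal/mol at B3LYP-D3(BJ)/def2-SVP in the gas phase, in electronic energy, between the separate, relaxed molecules of the two sides. Beside it we write a reaction energy of -52.7 kcal/mol at M06-2X/6-31G(d)//B3LYP-D3(BJ)/def2-SVP in the gas phase, in electronic energy, between the separate, relaxed molecules of the two sides. The next entry is a reaction energy of -59.1 kcal/mol at PBE0-D3(BJ)/def2-SVP//B3LYP-D3(BJ)/def2-SVP in the gas phase, in electronic energy, between the separate, relaxed molecules of the two sides. The column ends with a reaction energy of -55.1 kcal/mol at ωB97X-D/def2-SVP//B3LYP-D3(BJ)/def2-SVP in the gas phase, in electronic energy, between the separate, relaxed molecules of the two sides.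

Let us go back to the barriers and take the shifts line by line, in the order we wrote the levels. On the top line, set against B3LYP-D3(BJ)/def2-SVP, M06-2X/6-31G(d)//B3LYP-D3(BJ)/def2-SVP raises the barrier, counted from the separated molecules, by 3.9 kcal/mol; both barriers are in electronic energy in the gas phase. On the second line, set against B3LYP-D3(BJ)/def2-SVP, PBE0-D3(BJ)/def2-SVP//B3LYP-D3(BJ)/def2-SVP moves the barrier, counted from the separated molecules, by 0.0 kcal/mol: the two values count as about the same; both barriers are in electronic energy in the gas phase. And on the third line, set against B3LYP-D3(BJ)/def2-SVP, ωB97X-D/def2-SVP//B3LYP-D3(BJ)/def2-SVP raises the barrier, counted from the separated molecules, by 5.1 kcal/mol; both barriers are in electronic energy in the gas phase.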